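Which bonds change in the step `CCCC(C)(C)[C:9]#[CH:1].C[B:3](Cl)[Cl:8]>>CCCC(C)(C)/[C:9](=[CH:1]/[Cl:8])[B:3](C)Cl`, how far has each come at the transition state, and how high is the barrier?

C1 is the terminal carbon of the alkyne and carries a hydrogen, while C9 is attached to a carbon bearing two methyl groups and a propyl chain. B3 carries a methyl group and two chlorines, one of them Cl8. The step drawn here, read from left to right, is a haloboration of an alkyne, boron and the halogen adding to one side over four centres. Partner A is `[CH:1]#[C:9]C(C)(C)CCC`, which bears C1 and C9, and partner B is `C[B:3](Cl)[Cl:8]`, which bears B3 and Cl8. C9-B3 and C1-Cl8 are new bonds, B3-Cl8 breaks, and C9-C1 drops to a double bond. The hydrogen stays on C1, and the methyl group and the second chlorine stay on B3, so the change is confined to four atoms: C9, C1, B3 and Cl8. Does boron reach C9 while B3 still holds Cl8, and how far has the chlorine travelled towards C1?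

The optimised saddle point has C9-B3 at 1.73 Å and C1-Cl8 at 2.43 Å and B3-Cl8 at 1.97 Å at the transition state. For what comes next, the charges are IAO charges and the bond orders are of Wiberg's kind, in the IAO basis, at B3LYP-D3(BJ)/def2-SVP. Which of the two new bonds has come further? Here the bond order of C9-B3 at the transition state, 0.62, is larger than that of C1-Cl8, 0.24, and along the path C1-Cl8 lags behind C9-B3. What of the bond that breaks? In the calculation, B3-Cl8 stands at 37% of its change in bond order at the transition state, and along the path C1-Cl8 and B3-Cl8 change together. Where does the saddle point lie on the path? Here the saddle point is central, and along the path the bonds change in one stage.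

Which partner gives electrons? At the saddle point, partner A has given up 0.31 e of charge at the transition state. On the alkyne, the atom to look at is C1, which receives the chlorine. The calculation has C1 with a charge of -0.25 e at the reactant end of the path and C1 with a charge of -0.01 e at the transition state. Which direction of electron flow has the narrower orbital gap? The gap from the HOMO of partner B to the LUMO of partner A at B3LYP-D3(BJ)/def2-SVP, 9.7 eV, is larger than the gap from the HOMO of partner A to the LUMO of partner B at B3LYP-D3(BJ)/def2-SVP, 6.1 eV.

Now the energies. Unless something else is named, barriers are counted from the complex of the two partners and given in free energy (harmonic, 1 atm), in the gas phase, at ωB97M-V/def2-TZVP//B3LYP-D3(BJ)/def2-SVP. What does it cost to bend each partner into shape, and what comes back from their contact? The 17.6 kcal/mol of electronic energy to distort partner A, the 30.5 kcal/mol of electronic energy to distort partner B and the electronic interaction energy of -32.9 kcal/mol between them add up to the barrier of 15.2 kcal/mol in electronic energy above the separated molecules at B3LYP-D3(BJ)/def2-SVP in the gas phase. How high is the barrier from the complex? The calculation arrives at a barrier of 27.6 kcal/mol above the complex of the two partners, in free energy (harmonic, 1 atm) at ωB97M-V/def2-TZVP//B3LYP-D3(BJ)/def2-SVP in the gas phase. Where does the step end? It closes with a reaction energy that comes to -2.1 kcal/mol between the minima at the two ends of the path, in free energy (harmonic, 1 atm) at ωB97M-V/def2-TZVP//B3LYP-D3(BJ)/def2-SVP in the gas phase.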